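What comes to mind first on seeing `C[S@@:6](=[O:4])[C@:2](C)(c1ccccc1)[CH3:5]>>C[S:6][OH:4].C[C:2](c1ccccc1)=[CH2:5]`? The forecaster pictured the sulfinyl oxygen O4 reaching back to take H5 from the methyl carbon C5 while C2-S6 let go, all in one cyclic motion. As drawn, from left to right, this step is a sulfoxide syn elimination. The drawing itself gives this much: H5-O4 forms, H5-C5 and C2-S6 break, and C2 carries two methyl groups, one of them C5, and a phenyl ring.

What would such a carbon do to the climb? The forecaster reasoned that stretching C2-S6 should build positive character on a tertiary, benzylic centre. The forecaster reasoned that the methyl groups and the ring should stabilise that centre. The forecaster argued that the alkene forming between C2 and C5 should be conjugated with the phenyl group. The forecaster concluded that both effects should pull the barrier down.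

And the lengths at the saddle point? The forecaster reasoned that benzylic cation character should assist the cleavage, so that C2-S6 should be stretched beyond a normal single bond yet should stay short of separation. The forecaster pictured H5 roughly midway between C5 and O4. The forecaster assumed that O4 should act as a moderately strong internal base and that the methyl hydrogens should not be acidic, so the carbon-hydrogen bond should lengthen. The forecaster concluded that one bond past halfway and the other near halfway should put the transition state in the middle.

A sceptic asks for the path itself before any length. Is there one saddle point between these two sides? The path has a single stage, and its saddle point carries a single imaginary frequency of 906i cm-1. What moves in that mode? Of the stretching of the three forming and breaking bonds in the imaginary mode, H5-O4 makes up 55%. Of the stretching of the three forming and breaking bonds in the imaginary mode, H5-C5 makes up 44%. Then the carbon-sulfur bond: of the stretching of the three forming and breaking bonds in the imaginary mode, C2-S6 makes up 0%.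

How far does the carbon-sulfur bond stretch on the way to the top? The optimised reactant has C2-S6 measuring 1.93 Å at the reactant end of the path, and the saddle point has C2-S6 measuring 2.61 Å at the transition state. The forecast of 2.35 Å for C2-S6 was 0.26 Å too short.

Now the bond that gives up the hydrogen. Along the same stretch of path the calculation has H5-C5 measuring 1.10 Å at the reactant end of the path, then H5-C5 measuring 1.29 Å at the transition state. The forecast of 1.38 Å for H5-C5 was 0.09 Å too long, which counts as a hit.

Where has H5 got to on the oxygen side? The saddle point holds H5-O4 measuring 1.32 Å, and the path ends with H5-O4 measuring 0.98 Å at the product end of the path. Its geometry also has an angle H5-C5-C2-S6 of 0° at the transition state.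

Lengths alone leave open how much bonding remains, and that question needs a definition. By bond order is meant the Wiberg bond order in the IAO basis, by charge the IAO charge, at B3LYP-D3(BJ)/def2-SVP. The saddle point has a bond order of 0.52 for H5-C5 at the transition state, a bond order of 0.37 for H5-O4 and a bond order of 0.29 for C2-S6. The link between the two carbons of the coming alkene has a bond order of 1.32 for C5-C2.

Does charge move as well? For sulfur the path has S6 with a charge of 1.00 e at the reactant end of the path and S6 with a charge of 0.58 e at the transition state. For oxygen the pair is O4 with a charge of -0.87 e at the reactant end of the path and O4 with a charge of -0.69 e at the transition state.

How far has each bond come on its own scale? H5-C5 stands at 48% of its change in bond order, H5-O4 stands at 46% of its change in bond order and C2-S6 stands at 63% of its change in bond order. The three forming and breaking bonds have made 52% of their change in bond order on average, and the calculation adds a synchronicity of 0.89 at the transition state. Now the place of the saddle point on the path. The blind forecast that the transition state would be central holds: this is a central transition state. For the hydrogen in transit, along the path H5-C5 and H5-O4 change together, and at the transition state, H5-C5 and H5-O4 are about equally far along.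

Only now does the height need asking about, and a height has to be defined. The level is ωB97X-D/def2-TZVP//B3LYP-D3(BJ)/def2-SVP in the gas phase and the energies are given in electronic energy, unless something else is named; a barrier is counted from the reactant at its lowest located minimum. What separates the two ends? The balance between the two sides is a reaction energy in electronic energy between the separate, relaxed molecules of the two sides at ωB97X-D/def2-TZVP//B3LYP-D3(BJ)/def2-SVP in the gas phase that comes to 18.6 kcal/mol. Can a continuum medium change the answer? Going from the gas phase to the SMD (solvation model based on density) continuum model of toluene at B3LYP-D3(BJ)/def2-SVP, in electronic energy, moves the barrier, counted from the reactant at its lowest located minimum, by 0.3 kcal/mol, which counts as about the same. Going from the gas phase to the SMD (solvation model based on density) continuum model of acetonitrile at B3LYP-D3(BJ)/def2-SVP, in electronic energy, raises the barrier, counted from the reactant at its lowest located minimum, by 1.1 kcal/mol. Going from the gas phase to a conductor-like polarizable continuum model of acetonitrile at B3LYP-D3(BJ)/def2-SVP, in electronic energy, raises the barrier, counted from the reactant at its lowest located minimum, by 1.9 kcal/mol.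

One question remains: how high is the climb, and how much does the answer depend on the functional and basis chosen? Keeping the structures of the saddle point and of the minima on both sides as B3LYP-D3(BJ)/def2-SVP gave them, the barrier in electronic energy above the reactant at its lowest located minimum in the gas phase is 19.6 kcal/mol at B3LYP-D3(BJ)/def2-SVP, 22.5 kcal/mol at B3LYP/6-31G(d), 22.9 kcal/mol at PBE0-D3(BJ)/def2-SVP, 26.7 kcal/mol at ωB97X-D/def2-SVP and 33.2 kcal/mol at ωB97X-D/def2-TZVP. The blind forecast of 25.0 kcal/mol for the barrier in electronic energy above the reactant at its lowest located minimum at ωB97X-D/def2-TZVP//B3LYP-D3(BJ)/def2-SVP in the gas phase was 8.2 kcal/mol too low.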